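`COc1ccc(/[C:2](C)=[S+:8]/[O-:3])cc1.FC(F)(F)[C:5]#[CH:6]`

Which bonds have to be made and broken among C2, S8, O3, C5 and C6 in `COc1ccc(/[C:2](C)=[S+:8]/[O-:3])cc1.FC(F)(F)[C:5]#[CH:6]>>COc1ccc([C@:2]2(C)[S:8][O:3][CH:6]=[C:5]2C(F)(F)F)cc1`?

As drawn, from left to right, this step is a 1,3-dipolar cycloaddition of a sulfine (a thiocarbonyl oxide) to an alkyne. This sulfine has two forms, and this step starts from the one with the larger group on carbon across from the oxygen; its barrier and reaction energy count from that form alone.

What stands at the reacting atoms of the sulfine? In `COc1ccc(/[C:2](C)=[S+:8]/[O-:3])cc1`, C2 is double-bonded to S8, S8 carries a positive formal charge, and O3, bonded to S8, carries a negative one. C2 also bears a methyl group and a phenyl ring with a methoxy group para to C2.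

What stands at the reacting atoms of the alkyne? In `FC(F)(F)[C:5]#[CH:6]`, a triple bond joins C5 and C6. C5 bears the trifluoromethyl group, and C6 is the terminal carbon, with a hydrogen atom on it.

Which atoms are joined? Two bonds form. C2-C5 links the sulfine carbon to the alkyne carbon with the trifluoromethyl group, and O3-C6 links the sulfine oxygen to the terminal alkyne carbon. None breaks. C2-S8 drops to a single bond, and C5-C6 drops to a double bond.

What does the product look like? In `COc1ccc([C@:2]2(C)[S:8][O:3][CH:6]=[C:5]2C(F)(F)F)cc1`, a ring of five atoms runs from C2 through S8, O3, C6 and C5 back to C2. S8 and O3 carry no formal charge. C2 now has four single bonds, to the methyl group, the phenyl ring, S8 and C5, and it is drawn as a stereocentre.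

The geometries are those optimised in the gas phase, and a solvent model enters by single-point energies on them; as its zero a barrier has the separated molecules; one level serves throughout, B3LYP-D3(BJ)/def2-SVP, and the energies are electronic. For this step a barrier of 5.7 kcal/mol in the gas phase stands beside one of 9.1 kcal/mol in a conductor-like polarizable continuum model of acetonitrile; the shift with the change of medium is +3.4 kcal/mol. With 695 steps of this class counted, a median shift of +3.1 kcal/mol is found, and a span of +1.5 kcal/mol to +4.2 kcal/mol for eight of ten; this step is one of the counted; it lies within that span. If a further step of this class is in question, the barrier in the conductor-like model of acetonitrile is estimated as the one in the gas phase plus 3.1 kcal/mol, in most cases within 1.6 kcal/mol, the farthest that the span runs from its median; the margin takes up the spread of the shift: how near a continuum model comes to a real solvent is another matter; with 1.6 kcal/mol of margin on 3.1 kcal/mol, eight cases of ten share the sign of the shift, while its size runs from +1.5 kcal/mol to +4.2 kcal/mol. For the step at hand, 5.7 kcal/mol plus 3.1 kcal/mol gives 8.8 kcal/mol; in the conductor-like model of acetonitrile the calculation finds 9.1 kcal/mol, and that leaves 0.3 kcal/mol, inside the margin; without the 3.1 kcal/mol of the rule the gap is 3.4 kcal/mol.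

How often such an estimate holds was counted on some computed cases of the class; for further cases it may hold less often.

Oxidised sulfur needs a larger basis than def2-SVP. With the geometries unchanged, a better level, ωB97M-V/def2-TZVP, gives this step a gas-phase barrier of 16.2 kcal/mol.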